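Let us begin with what the forecaster had in front of it: the two structures, the bonds that change, the level, the medium and the question asked. What it could not see was any number from the calculation, so it had no energy, no length and no bond order to work with. We write the step on the board as drawn: `COC(=O)[CH:6]=[N+:9]=[N-:4].COC(=O)CC[C:1]#[CH:7]>>COC(=O)CC[C:1]1=[CH:7][N:4]=[N:9][C@H:6]1C(=O)OC`. The step drawn here, read from left to right, is a 1,3-dipolar cycloaddition of a diazo compound to an alkyne. Partner A is `COC(=O)[CH:6]=[N+:9]=[N-:4]`, which bears N4, C6 and N9, and partner B is `[CH:7]#[C:1]CCC(=O)OC`, which bears C1 and C7.

Let us read the drawing. C6 is the carbon end of the diazo chain and carries an ester group, N9 stands in the middle of that chain, and N4 is its nitrogen end. C1 and C7 are the two carbons of the triple bond. C7 carries a hydrogen, and C1 carries the chain that ends in the other ester group. Two bonds form, C6-C1 and N4-C7, and the ring drawn in the product holds five atoms.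

The forecaster reasoned that this alkyne would be unactivated and that the ester on C6 would leave the dipole relatively unreactive. It argued that both should weigh on the barrier. The forecaster expected the diazo carbon to be the softer nucleophilic end, so C6-C1 should be noticeably shorter than N4-C7 at the transition state. The forecaster pictured the pi bonds of both partners as only partly rehybridized, and it concluded that the transition state should be central.

Now we turn to the calculation. The path has a single stage. Take the carbon end of partner A: the optimised saddle point has a C6-C1 distance of 2.26 Å at the transition state. The forecast of 2.22 Å for C6-C1 turned out 0.04 Å too short, which counts as a hit. Now the nitrogen end. There the same structure has an N4-C7 distance of 2.20 Å. The forecast of 2.50 Å for N4-C7 turned out 0.30 Å too long. The far end of the path has a C6-C1 distance of 1.51 Å at the product end of the path and an N4-C7 distance of 1.42 Å.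

How far have these bonds come? For that we want bond orders, and the bond orders are of Wiberg's kind, in the IAO basis and the charges are IAO charges, at B3LYP-D3(BJ)/def2-SVP. The saddle point carries C6-C1 with a bond order of 0.30 at the transition state and N4-C7 with a bond order of 0.31. The bonds of the old skeleton stand at C6-N9 with a bond order of 1.25, C1-C7 with a bond order of 2.52 and N9-N4 with a bond order of 2.30. C6-C1 has covered 30% of the way to its product bond order, and N4-C7 has covered 28% of the way to its product bond order. C6-C1 and N4-C7 are about equally far along at the transition state, with a synchronicity of 0.96 at the transition state. On average the two forming bonds stand at 29% of their change in bond order at the transition state. The blind forecast that the transition state would be central does not hold: this is an early transition state.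

What passes between the partners at that point? Partner A has given up 0.04 e of charge at the transition state, and partner B has taken up 0.04 e of charge at the transition state. On the frontier orbitals, the gap from the HOMO of partner B to the LUMO of partner A at B3LYP-D3(BJ)/def2-SVP, 5.3 eV, is smaller than the gap from the HOMO of partner A to the LUMO of partner B at B3LYP-D3(BJ)/def2-SVP, 6.9 eV.

Now for the energies. Unless something else is named, barriers are counted from the complex of the two partners and given in electronic energy with zero-point energy, in the gas phase, at ωB97M-V/def2-TZVP//B3LYP-D3(BJ)/def2-SVP. What does it cost to bend the partners into shape? The electronic distortion energy of partner B at B3LYP-D3(BJ)/def2-SVP in the gas phase, 14.8 kcal/mol, is smaller than that of partner A, 22.0 kcal/mol. Set beside these stands an electronic interaction energy of -24.0 kcal/mol between the two distorted partners at the transition state at B3LYP-D3(BJ)/def2-SVP in the gas phase. The step as a whole comes with a reaction energy that comes to -38.3 kcal/mol between the minima at the two ends of the path, in electronic energy with zero-point energy at ωB97M-V/def2-TZVP//B3LYP-D3(BJ)/def2-SVP in the gas phase.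

One question remains: how high does the barrier stand above the complex? With the saddle point and the minima on both sides kept as optimised at B3LYP-D3(BJ)/def2-SVP, the barrier in electronic energy with zero-point energy above the complex of the two partners in the gas phase comes to 23.1 kcal/mol at B3LYP-D3(BJ)/def2-SVP, 21.5 kcal/mol at B3LYP-D3(BJ)/6-31G(d), 26.4 kcal/mol at ωB97X-D/6-311+G(d,p), 25.7 kcal/mol at ωB97X-D/def2-SVP and 25.8 kcal/mol at ωB97M-V/def2-TZVP. The blind forecast of 19.0 kcal/mol for the barrier in electronic energy with zero-point energy above the complex of the two partners at ωB97M-V/def2-TZVP//B3LYP-D3(BJ)/def2-SVP in the gas phase turned out 6.8 kcal/mol too low.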